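On the cyclopropane of `C[CH:5]1C[C:7]1(C)[N:6]=[C:1]=O>>C[CH:5]1C[C:7]2(C)[C:1](=O)[N:6]12`, C7 bears a methyl group and the isocyanate nitrogen N6, and its ring neighbour C5 bears a methyl group and one hydrogen. The steps classed with this one are steps that start from one molecule, taken from a public data set and computed anew; they share one pattern of bonds with it: a carbon-carbon bond forms, a carbon-nitrogen bond forms, a carbon-carbon bond breaks and a carbon-nitrogen double bond becomes a single bond. The sorting looks at the changing bonds and at which of them share an atom, at nothing beyond in the molecule; the members hold up to 10 non-hydrogen atoms. The third ring carbon of the reactant `C[CH:5]1C[C:7]1(C)[N:6]=[C:1]=O` is an unlabelled methylene carbon, bonded to both C5 and C7. The isocyanate chain runs from C7 through N6 to C1. N6 bears no hydrogen, and C1 bears a doubly bonded oxygen and a double bond to N6. In this step C7-C5 breaks, which opens the cyclopropane. C7-C1 forms, C5-N6 forms, and N6-C1 drops to a single bond. The product `C[CH:5]1C[C:7]2(C)[C:1](=O)[N:6]12` is a bicycle: a three-membered lactam ring of C1, N6 and C7 shares N6 and C7 with a four-membered ring that also holds C5 and the methylene carbon. N6 now bears three carbons, C1, C5 and C7. C1 is a lactam carbonyl carbon bonded to C7 and N6. C5 bears N6 in place of C7, and C7 bears C1 in place of C5. Counted from the minimum at the reactant end of the path: electronic energies, gas phase, geometries from B3LYP-D3(BJ)/def2-SVP throughout. 81.5 kcal/mol at B3LYP-D3(BJ)/def2-SVP, 76.6 kcal/mol at ωB97M-V/def2-TZVP: this step's barrier moves by -4.9 kcal/mol between the two. Among the 101 steps of its class computed alike the median move is -0.3 kcal/mol; between -3.8 kcal/mol and +4.2 kcal/mol lie eight of ten: this step lies under the lower end of that span. A small median move, -0.3 kcal/mol: the allowance is what to mind; for a next step of this class computed alike, add the class's median to its barrier at B3LYP-D3(BJ)/def2-SVP and allow 4.5 kcal/mol either way for the barrier at ωB97M-V/def2-TZVP: eight of ten or more of the counted steps lay inside. With nothing added this step's barriers at B3LYP-D3(BJ)/def2-SVP and at ωB97M-V/def2-TZVP lie 4.9 kcal/mol apart; with the median added the sum reads 81.2 kcal/mol and misses by 4.6 kcal/mol: outside the allowance. The 101 steps counted include this step.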